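What changes, bond by bond, in this step: `C[BH-:1](C)[O+:2]=[C:5](C)CC(F)F>>C[B:1](C)[O:2][C@@H:5](C)CC(F)F`?

The bond H1-C5 has to be made, and the bond B1-H1 has to be broken. As drawn, from left to right, this step is a hydride shift from boron to carbon in the Lewis adduct of a borane and a carbonyl compound.

Start with the reactant, `C[BH-:1](C)[O+:2]=[C:5](C)CC(F)F`. Boron B1 has four neighbours: the carbons of two methyl groups, H1 and O2. It is drawn with a formal negative charge. O2 is drawn with a formal positive charge, and it has a single bond to B1 and a double bond to C5. The two formal charges stand on neighbouring atoms, and the molecule as a whole has no net charge. C5 has three neighbours: O2, a methyl group and a methylene carbon. That methylene carbon is joined to a terminal carbon that bears two fluorine atoms and one hydrogen. No bond of this fluorinated arm stands among the changes, and the same goes for the methyl groups on B1 and C5.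

Now the changes themselves. B1-H1 is lost, and H1-C5 forms as the new bond. C5-O2 drops to a single bond. B1-O2 is drawn as a single bond on both sides.

In the product, `C[B:1](C)[O:2][C@@H:5](C)CC(F)F`, C5 bears four different groups: the former H1, O2, the methyl group and the fluorinated arm. It is a stereocentre, drawn as one of its two mirror forms. B1 now bears the two methyl groups and O2, and no atom carries a formal charge.

Counted from the reactant at its lowest located minimum; in this class one molecule passes through the saddle point; all at B3LYP-D3(BJ)/def2-SVP in the gas phase, the geometries and harmonic frequencies too. Added here is the change in zero-point energy, the energy that a molecule's vibrations keep even at absolute zero. The barrier goes from 12.8 kcal/mol in electronic energy to 12.0 kcal/mol with zero-point energy: by -0.8 kcal/mol. 177 reactions of the class are counted: their median correction is -0.9 kcal/mol, and four of five run from -1.2 kcal/mol to -0.7 kcal/mol. Among these reactions a correction of -0.9 kcal/mol brought the electronic barrier to the one with zero-point energy, within a margin of 0.3 kcal/mol, in at least four cases in five. For this reaction the median correction gives 11.9 kcal/mol, the computed barrier 12.0 kcal/mol: a gap of 0.1 kcal/mol, inside the margin.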